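A trimethylsilylmethyl group at one end of the azide and a trifluoromethyl group on the cyano carbon: those are the groups you can read off this drawing, `C[Si](C)(C)C[N:4]=[N+:2]=[N-:9].FC(F)(F)[C:1]#[N:8]>>C[Si](C)(C)C[n:4]1[n:2][n:9][n:8][c:1]1C(F)(F)F`. As drawn, from left to right, this step is a 1,3-dipolar cycloaddition of an organic azide to a cyano group. What does each molecule bring? The azide is a chain of three nitrogens, N4, N2 and N9, with a formal positive charge on N2 and a formal negative charge on N9. N4 bears a methylene group, and the methylene carbon is bonded to the silicon of the trimethylsilyl group. The other molecule has C1 triply bonded to N8, and C1 bears the trifluoromethyl group, while N8 is a bare chain end. Which bonds are new? N4-C1 forms and N9-N8 forms, joining each end of the azide chain to one end of the cyano group. What do you get? A five-membered ring of four nitrogens and one carbon, a tetrazole, with no formal charge left; N4 and C1 each now bear two ring bonds beside their group. Both barriers are electronic energies in the gas phase, counted from the separated molecules, on geometries from B3LYP-D3(BJ)/def2-SVP. This step's barrier is 10.8 kcal/mol at B3LYP-D3(BJ)/def2-SVP and 16.0 kcal/mol at ωB97M-V/def2-TZVP: it moves by +5.2 kcal/mol. The median move among 31 steps of its class computed alike is +5.5 kcal/mol; the middle eight tenths reach from +4.8 kcal/mol to +8.6 kcal/mol: this step lies inside that span. For a next step of this class computed alike, add the class's median to its barrier at B3LYP-D3(BJ)/def2-SVP and allow 3.1 kcal/mol either way for the barrier at ωB97M-V/def2-TZVP: no fewer than eight of ten counted steps lay within the allowance. On this step itself the barrier at B3LYP-D3(BJ)/def2-SVP lies 5.2 kcal/mol from the one at ωB97M-V/def2-TZVP; the median added brings it to 16.3 kcal/mol, 0.3 kcal/mol away: within the allowance. This step is one of the 31 steps counted.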